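`COc1ccc(-[n:7]2[n:2][cH:3][n:9][n:1]2)cc1`

Let us draw two rings side by side on the board and change one thing: the group on N7. On the left stands `COc1ccc(-[n:7]2[n:2][cH:3][n:9][n:1]2)cc1`, where N7 carries 4-methoxyphenyl. On the right stands `c1cncc(-[n:7]2[n:2][cH:3][n:9][n:1]2)c1`, where N7 carries 3-pyridyl. The five-membered ring is the same in both, and we walk around it as N7, N2, C3, N9, N1.

Now we mark what happens to that ring, using the left-hand member: `COc1ccc(-[n:7]2[n:2][cH:3][n:9][n:1]2)cc1>>COc1ccc([N-:7][N+:2]#[CH:3])cc1.[N:9]#[N:1]`. Two bonds break, C3-N9 and N7-N1. N9 and N1 leave as a molecule of nitrogen, and the chain of N7, N2 and C3 stays on the group, with a negative formal charge on N7 and a positive one on N2. The group itself takes no part in the bond changes, but it stands directly on N7, an atom that loses a bond.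

That leaves us with some open questions. How high is the barrier in each member? What does each transition state look like at N7? What does it look like at the other end of the ring? Where does each step finish?

We begin with one convention for the whole board: unless something else is named, an energy here is an electronic energy at ωB97M-V/def2-TZVP on geometries from B3LYP-D3(BJ)/def2-SVP in the gas phase, and a barrier is counted from the reactant at its lowest located minimum. On the barrier itself, going from the 4-methoxyphenyl member to the 3-pyridyl member lowers the barrier in electronic energy above the reactant at its lowest located minimum at ωB97M-V/def2-TZVP//B3LYP-D3(BJ)/def2-SVP in the gas phase by 2.1 kcal/mol, from 49.2 kcal/mol to 47.1 kcal/mol.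

Next we sketch the two transition states one above the other. The bond to ask about at the outset is N7-N1, on the atom that bears the group. Then comes C3-N9, whose atoms are bonded to N7 in neither member. How long is each bond at the saddle point, and how far has each one come on its way from reactant to product? To talk about that progress we fix the meaning of bond order: the bond orders are of Wiberg's kind, in the IAO basis, at B3LYP-D3(BJ)/def2-SVP. Setting the two sketches against each other, the two members are about the same in the C3-N9 distance, the N7-N1 distance, the share of its change in bond order that C3-N9 has made and the share of its change in bond order that N7-N1 has made, all at the transition state.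

And where does the saddle point sit on the path? In the calculation, the transition state is late in both members.

We carry each member on to its separated products, the chain on its group and the molecule of nitrogen. At that end of the path, the reaction energy in electronic energy between the separate, relaxed molecules of the two sides at ωB97M-V/def2-TZVP//B3LYP-D3(BJ)/def2-SVP in the gas phase for the 3-pyridyl member, 21.1 kcal/mol, is lower than that for the 4-methoxyphenyl member, 22.9 kcal/mol.

Beside the pair of barriers already on the board, we now write a second pair: the barrier in electronic energy above the reactant at its lowest located minimum at B3LYP-D3(BJ)/def2-SVP in the gas phase for the 3-pyridyl member, 39.2 kcal/mol, is lower than that for the 4-methoxyphenyl member, 41.2 kcal/mol.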